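Begin at the reactant end of the path, before any bond has started to change. Here is the step as drawn, so look at it with me: `C[C:2]#[N+:5][CH2-:6].C[C:8]#[C:1]c1cccc([N+](=O)[O-])c1>>C[C:2]1=[N:5][CH2:6][C:8](C)=[C:1]1c1cccc([N+](=O)[O-])c1`. What do you have on the left of the arrow? One molecule is `C[C:2]#[N+:5][CH2-:6]`. Follow its backbone and you meet C2, N5 and C6 in a row. C2 carries a methyl group and is drawn with a triple bond to N5. N5 bears a formal positive charge. C6 is a methylene end, bonded to N5, and it bears a formal negative charge. The other molecule is `C[C:8]#[C:1]c1cccc([N+](=O)[O-])c1`. Its triple bond joins C8 and C1. C8 carries a methyl group. C1 carries a benzene ring, and that ring has a nitro group in the meta position relative to the bond to C1.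

As drawn, from left to right, this step is a 1,3-dipolar cycloaddition of a nitrile ylide to an alkyne.

What does the drawing ask of these atoms? Two bonds form. C2-C1 forms between the ylide carbon with the methyl group and the alkyne carbon with the nitrophenyl group. C6-C8 forms between the methylene end and the alkyne carbon with the methyl group. No bond is drawn as breaking, and every atom of the two molecules ends up in the one product.

Now walk round that product, `C[C:2]1=[N:5][CH2:6][C:8](C)=[C:1]1c1cccc([N+](=O)[O-])c1`. Start at C2 and go on to N5, C6, C8 and C1, and from there back to C2: that is a five-membered ring. What has become of the old triple bonds? C1-C8 is drawn triple in the alkyne and double in the product. The carbon-nitrogen triple bond of the ylide is likewise drawn as a double bond in the ring, between C2 and N5. What of the formal charges? N5 and C6 are drawn neutral in the product, and the only formal charges left stand in the nitro group. C6 is now a methylene group between N5 and C8.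

Which groups stand at the new bonds, then? At C2-C1 you find a methyl group on C2 and the nitrophenyl group on C1. At C6-C8 you find two hydrogens on C6 and a methyl group on C8.

A bond's progress is the share made of its change in Wiberg bond order from end to end of the path; the energies, electronic, in the gas phase, at B3LYP-D3(BJ)/def2-SVP, count from the complex of the two partners. 11.2 kcal/mol up to the saddle point, -84.1 kcal/mol from end to end of the path. At the saddle point C2-C1 measures 2.50 Å (bond order 0.17) and C6-C8 measures 2.44 Å (bond order 0.22). The 207 steps of its class, computed alike, have a median of 19% for how far the two forming bonds have come at the saddle point, and eight of ten lie between 16% and 20%; here it is 19% on the mean: this step lies at that median. These steps split at their median reaction energy, -86.8 kcal/mol: the more downhill half has its saddle points at a median of 18%, the other half at 19%: within a point of each other: in this class the two halves do not part; this step is of the less downhill half. Three classes computed alike, in the order of their median reaction energies, each with that median and with the median of how far the bonds have come at its saddle points: this step's own class, 207 steps: -86.8 kcal/mol, 19%; 2,211 steps of the kind a Claisen-type [3,3]-sigmatropic rearrangement of an allyl vinyl or allyl aryl ether, sulfide or amine: -16.3 kcal/mol, 44%; 189 steps of the kind a loss of dihydrogen from a five-membered ring (a 1,4-elimination across the ring): +10.5 kcal/mol, 47%. In this step's class the bonds have come within 3 points of the class's median in eight of ten or more of the steps: so much to allow for on a next step of the class. This step's reaction energy is better taken from ωB97M-V/def2-TZVP, which on the same geometries gives -91.3 kcal/mol. At ωB97M-V/def2-TZVP the median reaction energy for this step's class would be about -92 kcal/mol in place of -86.8 kcal/mol.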